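I read the groups off the drawing first: `F[C@H:1]([CH:6]=[CH2:4])[CH2:9][C:5](F)=[CH2:2]>>F/[CH:1]=[CH:6]/[CH2:4][CH2:2][C:5](F)=[CH2:9]`. C1 carries a fluorine. C1 also carries the vinyl unit of C6 and C4. C9 is a methylene joining C1 to C5. C5 carries the second fluorine and a double bond to C2. In the product, fluorine still sits on C1, now an alkene carbon.

The step drawn here, read from left to right, is a Cope rearrangement.

I settle the bonds next. C4-C2 forms and C1-C9 breaks. C6-C1 rises to a double bond, and C9-C5 rises to a double bond. C4-C6 drops to a single bond, and C5-C2 drops to a single bond. At the transition state, the reacting atoms form a ring of six atoms, a chair.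

What about the energy of the step? The forecaster reasoned that both fluorines end on alkene carbons. A fluorine on a double bond should be a mildly stabilizing placement. An internal trans alkene in place of a terminal vinyl should be a further gain. The forecaster concluded that the step would be exothermic.

Then the barrier. Fluorine on C1 was thought to weaken the breaking bond. Fluorine on C5 should slightly destabilize the radical-like character building there. The forecaster judged that these effects would roughly offset, with a slight net lowering.

I fix the convention now: energies are given in electronic energy at ωB97M-V/def2-TZVP//B3LYP-D3(BJ)/def2-SVP in the gas phase and a barrier is counted from the reactant at its lowest located minimum, unless something else is named.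

I start from the bare electronic energy, and the saddle point stands at a barrier that comes to 39.8 kcal/mol in electronic energy above the reactant at its lowest located minimum at ωB97M-V/def2-TZVP//B3LYP-D3(BJ)/def2-SVP in the gas phase. The blind forecast of 32.0 kcal/mol for the barrier in electronic energy above the reactant at its lowest located minimum at ωB97M-V/def2-TZVP//B3LYP-D3(BJ)/def2-SVP in the gas phase came out 7.8 kcal/mol too low.

I go through the kinds of energy one at a time. Zero-point energy comes in with a barrier that comes to 38.7 kcal/mol in electronic energy with zero-point energy above the reactant at its lowest located minimum at ωB97M-V/def2-TZVP//B3LYP-D3(BJ)/def2-SVP in the gas phase.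

The enthalpy of activation is the heat content of the saddle point minus that of the reactant, with zero-point and thermal terms included.

For enthalpy I write a barrier that comes to 38.1 kcal/mol in enthalpy above the reactant at its lowest located minimum at ωB97M-V/def2-TZVP//B3LYP-D3(BJ)/def2-SVP in the gas phase. Harmonic free energy gives a barrier that comes to 40.0 kcal/mol in free energy (harmonic, 1 atm) above the reactant at its lowest located minimum at ωB97M-V/def2-TZVP//B3LYP-D3(BJ)/def2-SVP in the gas phase. The low-mode treatment gives a barrier that comes to 39.5 kcal/mol in free energy (low modes after Grimme, 1 atm) above the reactant at its lowest located minimum at ωB97M-V/def2-TZVP//B3LYP-D3(BJ)/def2-SVP in the gas phase.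

Now the standard state. The harmonic treatment there gives a barrier that comes to 40.0 kcal/mol in free energy (harmonic, 1 M) above the reactant at its lowest located minimum at ωB97M-V/def2-TZVP//B3LYP-D3(BJ)/def2-SVP in the gas phase. The low-mode treatment there gives a barrier that comes to 39.5 kcal/mol in free energy (low modes after Grimme, 1 M) above the reactant at its lowest located minimum at ωB97M-V/def2-TZVP//B3LYP-D3(BJ)/def2-SVP in the gas phase.

From where do I count? The path begins in a minimum of its own. From there I read a barrier that comes to 39.6 kcal/mol in electronic energy above the minimum at the reactant end of the path at ωB97M-V/def2-TZVP//B3LYP-D3(BJ)/def2-SVP in the gas phase.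

Where does the step lead? The path has a reaction energy of 0.6 kcal/mol in electronic energy between the minima at the two ends of the path at ωB97M-V/def2-TZVP//B3LYP-D3(BJ)/def2-SVP in the gas phase. The two species give a reaction energy of 0.7 kcal/mol in electronic energy between the reactant and the product, each at its lowest located minimum at ωB97M-V/def2-TZVP//B3LYP-D3(BJ)/def2-SVP in the gas phase. I also note a reaction energy of -0.6 kcal/mol in electronic energy between the minima at the two ends of the path at B3LYP-D3(BJ)/def2-SVP in the gas phase. The blind forecast of -5.0 kcal/mol for the reaction energy in electronic energy between the reactant and the product, each at its lowest located minimum at ωB97M-V/def2-TZVP//B3LYP-D3(BJ)/def2-SVP in the gas phase came out 5.7 kcal/mol too low.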